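How does `C#[N+][S-]` add to the ring double bond of `CC(=O)OC1=CCCCC1`, and can the calculation tell us which way round it goes?

Let us begin with what the two ways have in common, and it helps to follow the labels slowly. The three-atom molecule `[CH:9]#[N+:7][S-:3]` has C9 at one end, N7 in the middle and S3 at the other end. N7 carries a formal positive charge and S3 a formal negative charge. The other molecule, `CC(=O)O[C:5]1=[CH:8]CCCC1`, has an acetoxy group on C5, and C5 is double-bonded to C8, which bears one hydrogen. Its ring has six members, all of them carbon.

Whichever way the two meet, each end of the three-atom unit bonds to one carbon of that double bond. C5-C8 drops to a single bond. C9-N7 is drawn triple at the start and double in the product. The acetoxy group stays on C5, and C8 and C9 each keep their hydrogen. In both products the atoms C5, C8, C9, N7 and S3 make up the new ring. That ring has five members, and it shares one edge with the old six-membered ring.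

The fork lies in which end goes to which carbon. One path is drawn `[CH:9]#[N+:7][S-:3].CC(=O)O[C:5]1=[CH:8]CCCC1>>CC(=O)O[C@:5]12CCCC[C@H:8]1[S:3][N:7]=[CH:9]2`. There C9-C5 forms and S3-C8 forms, and the acetoxy-bearing carbon ends up joined to carbon, which gives the path its name: acetoxy-bearing carbon at carbon. The other path is drawn `[CH:9]#[N+:7][S-:3].CC(=O)O[C:5]1=[CH:8]CCCC1>>CC(=O)O[C@:5]12CCCC[C@H:8]1[CH:9]=[N:7][S:3]2`. There C9-C8 forms and S3-C5 forms, and the acetoxy-bearing carbon ends up joined to sulfur, so this one is called acetoxy-bearing carbon at sulfur. The two products contain the same atoms, joined differently.

One word on terms for all that comes: the charges are IAO charges and the bond orders are of Wiberg's kind, in the IAO basis, at B3LYP-D3(BJ)/def2-SVP. Three questions are open now. How far have the new bonds come at each transition state? How high is each barrier? And where do the two transition states differ?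

Start with the path that joins C5 to C9. C9-C5 stands at 32% of its change in bond order at the transition state of the acetoxy-bearing carbon at carbon path, and S3-C8 stands at 28% of its change in bond order. Now turn to the other path, where C5 meets S3. C9-C8 stands at 34% of its change in bond order at the transition state of the acetoxy-bearing carbon at sulfur path, and S3-C5 stands at 21% of its change in bond order. Where on the way do these saddle points stand? The transition state is early in both paths.

Now for the heights, and a word on the energies: barriers are counted from the separated molecules; unless something else is named they are given in electronic energy, in the gas phase, at ωB97M-V/def2-TZVP//B3LYP-D3(BJ)/def2-SVP. With that in hand, each path has its barrier: the barrier in electronic energy above the separated molecules at ωB97M-V/def2-TZVP//B3LYP-D3(BJ)/def2-SVP in the gas phase on the acetoxy-bearing carbon at sulfur path, 12.1 kcal/mol, and that on the acetoxy-bearing carbon at carbon path, 11.7 kcal/mol, are about the same. Put as one gap, the barrier in electronic energy above the separated molecules at ωB97M-V/def2-TZVP//B3LYP-D3(BJ)/def2-SVP in the gas phase of the acetoxy-bearing carbon at carbon path and that of the acetoxy-bearing carbon at sulfur path lie 0.4 kcal/mol apart, which counts as about the same. On the question you asked, the acetoxy-bearing carbon at carbon path and the acetoxy-bearing carbon at sulfur path lie too close to name a winner.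

Do the two transition states differ in where the charge sits? Look at the two ends of the three-atom unit. At the carbon end, the charge on C9 at the transition state of the acetoxy-bearing carbon at sulfur path, -0.01 e, is more positive than that at the transition state of the acetoxy-bearing carbon at carbon path, -0.05 e. At the sulfur end, the charge on S3 at the transition state of the acetoxy-bearing carbon at sulfur path, -0.07 e, is more negative than that at the transition state of the acetoxy-bearing carbon at carbon path, 0.00 e. The ring carbons come next, and here the optimised structures have C5 with a charge of 0.15 e at the transition state of the acetoxy-bearing carbon at carbon path and C8 with a charge of -0.13 e. Its rival shows C5 with a charge of 0.20 e at the transition state of the acetoxy-bearing carbon at sulfur path and C8 with a charge of -0.20 e.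

And the two products? The reaction energy in electronic energy between the separate, relaxed molecules of the two sides at ωB97M-V/def2-TZVP//B3LYP-D3(BJ)/def2-SVP in the gas phase on the acetoxy-bearing carbon at sulfur path, -52.3 kcal/mol, and that on the acetoxy-bearing carbon at carbon path, -52.2 kcal/mol, are about the same. Another pair of barriers remains to be set side by side: the barrier in electronic energy above the separated molecules at B3LYP-D3(BJ)/def2-SVP in the gas phase on the acetoxy-bearing carbon at sulfur path, 6.0 kcal/mol, and that on the acetoxy-bearing carbon at carbon path, 6.3 kcal/mol, are about the same.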